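What could the forecaster see? It had the drawn structures, the bonds that change, the level and the medium. It had no number from the calculation: no energy, no distance, no charge. The step as drawn is `COC(=O)C[NH2+:3][BH3-:6].CC(C)(F)[CH:1]=[O:9]>>COC(=O)C[NH:3][BH2:6].CC(C)(F)[CH2:1][OH:9]`. As drawn, from left to right, this step is a transfer of two hydrogens from an amine borane to a carbonyl group. Partner A is `[BH3-:6][NH2+:3]CC(=O)OC`, which bears H6, N3, B6 and H3, and partner B is `CC(C)(F)[CH:1]=[O:9]`, which bears C1 and O9.

What does the drawing itself settle? N3 bears H3 and is bonded to B6, and B6 bears H6. C1 is double-bonded to O9 and is joined to a carbon that carries a fluorine and two methyl groups. N3 also carries a methylene end that leads to the ester group. H6-C1 and H3-O9 form, while H3-N3 and B6-H6 break. N3 stays bonded to B6 on both sides.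

What might one make of this from the structures alone? The forecaster reasoned that the fluorine should make C1 more electrophilic and should pull the hydride across more readily. The two methyl groups would slightly disfavour the compact cyclic arrangement. The forecaster expected the ester group to make H3-N3 more acidic and to ease the proton transfer. It also expected somewhat less hydridic character on boron. The forecaster concluded that these effects would offset in the hydride part and would favour the proton part. The forecaster inferred its figure for the barrier from that balance. For the geometry, the forecaster thought the hydride motion would be the more advanced component. B6-H6 should be stretched beyond its normal length, and H6-C1 should be substantially formed but still long. The forecaster judged both distances to stand midway between bonded and separated, so the transition state would be central.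

What connects the two sides? The optimised transition state has a single imaginary frequency of 619i cm-1, and the path has a single stage. How far apart do the two ends lie? Unless something else is named, an energy here is an electronic energy at ωB97M-V/def2-TZVP on geometries from B3LYP-D3(BJ)/def2-SVP in the gas phase and a barrier is counted from the separated molecules. Between the two sides the calculation places a reaction energy of -25.0 kcal/mol at ωB97M-V/def2-TZVP//B3LYP-D3(BJ)/def2-SVP in the gas phase, in electronic energy, between the separate, relaxed molecules of the two sides. And how high is the pass? The climb comes out as a 3.3 kcal/mol barrier at ωB97M-V/def2-TZVP//B3LYP-D3(BJ)/def2-SVP in the gas phase, in electronic energy, above the separated molecules. The blind forecast of 17.0 kcal/mol for the barrier in electronic energy above the separated molecules at ωB97M-V/def2-TZVP//B3LYP-D3(BJ)/def2-SVP in the gas phase was 13.7 kcal/mol too high.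

Where do the hydrogens stand at that point? For H6, the departure from boron starts at a B6-H6 distance of 1.23 Å at the reactant end of the path and reaches a B6-H6 distance of 1.36 Å at the transition state. The forecast of 1.36 Å for B6-H6 was exactly right, which counts as a hit. The yardstick on the carbon side is an H6-C1 distance of 1.11 Å at the product end of the path, and the saddle point has an H6-C1 distance of 1.40 Å at the transition state. The forecast of 1.42 Å for H6-C1 was 0.02 Å too long, which counts as a hit. And H3? Its starting point is an H3-N3 distance of 1.03 Å at the reactant end of the path, and the saddle point has an H3-N3 distance of 1.12 Å at the transition state. Toward oxygen, the structure has an H3-O9 distance of 1.41 Å, set beside an H3-O9 distance of 0.97 Å at the product end of the path.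

What does it cost to bring the partners into this shape? The electronic distortion energy of partner A at B3LYP-D3(BJ)/def2-SVP in the gas phase, 17.0 kcal/mol, is larger than that of partner B, 13.0 kcal/mol. Against that distortion stands an electronic interaction energy of -33.5 kcal/mol between the two distorted partners at the transition state at B3LYP-D3(BJ)/def2-SVP in the gas phase.

Which way does charge travel, and how much of it? The gap from the HOMO of partner B to the LUMO of partner A at B3LYP-D3(BJ)/def2-SVP, 6.6 eV, is larger than the gap from the HOMO of partner A to the LUMO of partner B at B3LYP-D3(BJ)/def2-SVP, 6.2 eV. By bond order is meant the Wiberg bond order in the IAO basis, by charge the IAO charge, at B3LYP-D3(BJ)/def2-SVP. Partner A has given up 0.28 e of charge at the transition state, and partner B has taken up 0.28 e of charge at the transition state.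

Which motions make up the crossing itself? H6-C1 makes up 48% of the stretching of the four forming and breaking bonds in the imaginary mode, and B6-H6 makes up 18% of the stretching of the four forming and breaking bonds in the imaginary mode. In the same mode, H3-O9 makes up 24% of the stretching of the four forming and breaking bonds in the imaginary mode, and H3-N3 makes up 10% of the stretching of the four forming and breaking bonds in the imaginary mode.

One question remains: how far have the bonds come at the saddle point? Distances alone leave that open, so the measure has to be the change in bond order. H6-C1 stands at 43% of its change in bond order at the transition state, and B6-H6 stands at 46% of its change in bond order. For the pair around H3, H3-O9 stands at 24% of its change in bond order, and H3-N3 stands at 23% of its change in bond order. The four forming and breaking bonds have made 34% of their change in bond order on average. The blind forecast that the transition state would be central does not hold: the transition state is early.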